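In `COc1ccc([C:3]2=[CH:5][CH2:1][O:6][S@@:4](=O)[CH2:7]2)cc1>>COc1ccc([C:3]([CH:5]=[CH2:1])=[CH2:7])cc1.O=[S:4]=[O:6]`, the bonds that have to be broken are C7-S4 and C1-O6, and no bond forms between atoms that were unconnected in the reactant: the remaining changes are changes of order along bonds already present. As drawn, from left to right, this step is a retro-hetero-Diels-Alder loss of sulfur dioxide from a sultine to a diene. The reactant `COc1ccc([C:3]2=[CH:5][CH2:1][O:6][S@@:4](=O)[CH2:7]2)cc1` holds a six-membered ring, which runs through C3, C5, C1, O6, S4 and C7 in that order and closes back to C3. C3 carries the para-methoxyphenyl group and is double-bonded to C5, which bears one hydrogen. C1 and C7 are both methylene carbons: C1 links C5 to the ring oxygen O6, and C7 links the sulfur S4 to C3. S4 is a stereocentre: it bears O6, C7, an exocyclic oxygen joined by a double bond, and a lone pair. The aryl ring and its methoxy group lie outside the reacting atoms, and none of their bonds changes. In the same step, C3-C5 drops to a single bond. The diene `[CH2:1]=[CH:5][C:3](=[CH2:7])c1ccc(OC)cc1` has C7-C3 and C5-C1 as its new double bonds, with C7 and C1 now terminal methylene ends and the aryl group still on C3. O6-S4 rises to a double bond in `O=[S:4]=[O:6]`, where S4 bears two doubly bonded oxygens and is no longer a stereocentre. At the saddle point, the reacting atoms form a ring of six atoms, and the shape of the transition state is exo. Gas phase, electronic energies, barriers from the reactant at its lowest located minimum; the geometries come from B3LYP-D3(BJ)/def2-SVP. The barrier of this step: 20.0 kcal/mol at B3LYP-D3(BJ)/def2-SVP; 14.8 kcal/mol at B3LYP-D3(BJ)/def2-TZVP; the move, -5.2 kcal/mol. The class's own record, 82 steps computed alike: a median move of -4.6 kcal/mol, eight of ten from -5.3 kcal/mol to -3.2 kcal/mol: this step lies inside that span. In eight of ten or more of these steps the class's median, added to the barrier at B3LYP-D3(BJ)/def2-SVP, gave the barrier at B3LYP-D3(BJ)/def2-TZVP to within 1.4 kcal/mol: on a next step of the class computed alike allow for that much. For this step too the sum came within the allowance: 15.4 kcal/mol, 0.6 kcal/mol from its barrier at B3LYP-D3(BJ)/def2-TZVP; taken as it is, the barrier at B3LYP-D3(BJ)/def2-SVP misses that at B3LYP-D3(BJ)/def2-TZVP by 5.2 kcal/mol; this step is one of the 82 steps counted.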